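What exactly does each labelled atom carry, before anything moves? `C/[CH:11]=[CH:12]\N.[H]/N=[C:8](\C)[OH:4]>>[H]/N=[C:8](\C)[C@@H:12](N)[C@@H:11](C)[OH:4]` is the first reaction, `C/[C:5]([N:13]=[CH2:2])=[CH:6]\O.[CH4:9]>>C/[C:5](=[N:13]/[CH2:2][CH3:9])[CH2:6]O` the second.

Take the first reaction atom by atom, and believe nothing that the drawing does not show. C11 and C12 are the two ends of a carbon-carbon double bond. C11 bears a methyl group and one hydrogen; C12 bears an amino group and one hydrogen. The partner is built round C8, a carbon with three neighbours: a methyl group, a nitrogen joined to it by a double bond, and O4. That nitrogen bears one hydrogen, and O4 is a hydroxyl oxygen with its own hydrogen.

Now check the other side of the arrow, bond by bond. In the product C8 is bonded to C12, so C8-C12 forms. O4 is now bonded to C11, so O4-C11 forms. C8 no longer carries its hydroxyl oxygen: C8-O4 breaks. C12-C11 drops to a single bond. The tally is two bonds that form, one that breaks and one that changes its order. What stands at the end is a chain of C8, C12 and C11, in which C12 bears the amino group and C11 bears the hydroxyl group and the methyl group. C8 keeps its methyl group and its double bond to nitrogen. C12 and C11 are both drawn as stereocentres, and neither was one at the start. Is a ring involved? At the transition state the reacting atoms form a ring of four atoms: C8, C12, C11 and O4.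

The second reaction gets the same audit. C5 is a carbon with three neighbours: a methyl group, N13 and C6, and its double bond runs to C6. C6 bears a hydroxyl group and one hydrogen. N13 links C5 to C2, and its double bond runs to C2, a methylene end. The labelled chain thus reads C2, N13, C5, C6, with double and single bonds in turn. The partner is methane: C9 with four hydrogens, one of them named H9.

The product settles what happened to them. C9 is bonded to C2 in the product, so C2-C9 forms, and the methane carbon ends as the far carbon of an ethyl group on N13. The former H9 is bonded to C6 in the product, so C6-H9 forms, and C9-H9 breaks. C2-N13 drops to a single bond, C5-N13 rises to a double bond, and C6-C5 drops to a single bond. The tally here is two bonds that form, one that breaks and three that change their order. C6 ends with two hydrogens, the former H9 among them, and keeps its hydroxyl group. At the transition state the reacting atoms form a ring of six atoms: C6, H9, C9, C2, N13 and C5.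

Now the two drawings against each other. Each makes a new carbon-carbon bond between its partners, and each gives up a carbon-carbon double bond. Each ends with a carbon-nitrogen double bond: in the first reaction the one that was there from the start, in the second a new one. The atom that passes from one carbon to another is a hydroxyl oxygen in the first reaction and a hydrogen in the second. The ring at the transition state has four atoms in the first reaction and six in the second, nitrogen is among the ring atoms of the second alone, and the groups differ throughout.

Checked atom by atom against the two drawings, one or more of the bonds that form or break in the second reaction end at a hydrogen atom, in the first reaction none does; both start from two molecules and end as one; the two are paired because their electronic barriers lie within 5.0 kcal/mol, their heavy atoms within three, they share no molecule and are not of one class. Every hydrogen of the first reaction ends on the atom that carried it at the start, while one hydrogen of the second reaction changes carbon.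

All barriers here stand at ωB97M-V/def2-TZVP on geometries from B3LYP-D3(BJ)/def2-SVP in the gas phase; each barrier is counted from the separated molecules. Zero-point and thermal terms come from a frequency calculation at B3LYP-D3(BJ)/def2-SVP, at 298.15 K.

From electronic energy to free energy, the first reaction's barrier in kcal/mol reads 62.8 (electronic energy), 63.0 (zero-point energy added), 61.9 (enthalpy), 76.5 (free energy, harmonic, 1 atm), 74.7 (free energy, low modes after Grimme, 1 M). The second reaction's barrier in kcal/mol: electronic energy 58.1; with zero-point energy 57.3; enthalpy 56.2; free energy (harmonic, 1 atm) 66.7; free energy (low modes after Grimme, 1 M) 64.9.

From 1 atm to 1 M both free-energy barriers fall by 1.9 kcal/mol at 298.15 K (RT ln 24.46): in each reaction two molecules become one saddle point. Apart from the standard state, the last step moves the first reaction's barrier by about 0.0 and the second's by about +0.1 kcal/mol: the low modes' treatment after Grimme.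

In electronic energy the first reaction's barrier is the higher by 4.7 kcal/mol, in free energy (low modes after Grimme, 1 M) by 9.8 kcal/mol: the gap has grown by 5.1 kcal/mol. Step by step, the first reaction's barrier less the second's changes by +1.0 with zero-point energy, by 0.0 on the way to enthalpy, by +4.1 on the way to free energy and by 0.0 kcal/mol in the last step; a plus raises the first reaction's barrier against the second's. The largest of the four parts is that of the step to free energy; in 42 of every 100 pairs of this kind (a hydrogen at the changing bonds in one reaction alone; both from two molecules to one) chosen as this one is, computed alike, in which one step leads at all, the same step leads. From enthalpy to free energy (harmonic, 1 atm) the first reaction's barrier shifts by +14.6 and the second reaction's by +10.5 kcal/mol; 4.1 kcal/mol lies between the two steps, and the higher one is the first reaction's. Of the first reaction's step of +14.6 kcal/mol from enthalpy to free energy (harmonic, 1 atm), translation gives +10.7, rotation +6.0, the vibrations -2.1 kcal/mol. The second reaction: translation +10.0, rotation +2.7, vibrations -2.2 kcal/mol: together the step of +10.5 kcal/mol from enthalpy to free energy (harmonic, 1 atm). The gap between the two steps comes from the motion of whole molecules (translation and rotation): 4.0 kcal/mol; in the vibrations the two steps differ by no more than 0.5 kcal/mol; the larger of the two differences comes from the motion of whole molecules in 82 of 100 pairs of this kind in which this step leads. As in 67 of 100 pairs of this kind, the reaction with a hydrogen among the atoms whose bonds form or break has the lower zero-point step; this share is counted over all pairs of the kind, and asks only which zero-point step is the lower.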